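Propyl member: `CCC[C-:7]([C:3](C)=[CH2:4])[N+:8](C)=[CH2:6]>>CCC[C:7]1=[C:3](C)[CH2:4][CH2:6][N:8]1C`

3-nitrophenyl member: `C[C:3](=[CH2:4])[C-:7](c1cccc([N+](=O)[O-])c1)[N+:8](C)=[CH2:6]>>C[C:3]1=[C:7](c2cccc([N+](=O)[O-])c2)[N:8](C)[CH2:6][CH2:4]1`

The two reactions drawn here belong to one class: read from left to right, each is a 1,5-electrocyclisation of a C-vinyl azomethine ylide.

Single change between the two: the group on C7. The propyl member has a straight propyl chain there. The 3-nitrophenyl member has a benzene ring joined to C7 through one ring carbon, with a nitro group meta to that attachment. Everything else in the two drawings is identical.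

Each reactant is drawn with a formal minus on C7 and a formal plus on N8. N8 carries a methyl group and is double-bonded to C6, a methylene end; C7, N8 and C6 make up the azomethine ylide part. C7 is also bonded to C3, and C3 carries a methyl group and a double bond to C4, the second methylene end. That is the vinyl part.

The bond changes are the same for both members. C6-C4 forms, and no bond breaks. C7-C3 rises to a double bond. N8-C6 drops to a single bond, and so does C3-C4.

The varied group sits directly on C7, an atom whose bond to C3 changes. C7 is two bonds away from each end of C6-C4.

Each product is a five-membered ring holding one nitrogen and four carbons. Going round it: N8, C6, C4, C3, C7. Methyl groups stay on N8 and C3, and the varied group stays on C7.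

Every barrier below is an electronic energy in the gas phase; a gap is called only where it is larger than 1.0 kcal/mol; the two barriers have the same kind of zero: the reactant at its lowest located minimum; the geometries come from B3LYP-D3(BJ)/def2-SVP for both levels.

At B3LYP/def2-SVP one finds a barrier of 9.4 kcal/mol for the propyl member and of 11.8 kcal/mol for the 3-nitrophenyl member; the propyl member's is the lower by 2.4 kcal/mol.

The propyl member's barrier stands at 8.8 kcal/mol and the 3-nitrophenyl member's at 11.7 kcal/mol at B3LYP-D3(BJ)/def2-SVP; the gap is 2.9 kcal/mol, and the lower barrier is the propyl member's.

From B3LYP/def2-SVP to B3LYP-D3(BJ)/def2-SVP the propyl member's barrier moves by -0.6 kcal/mol and the 3-nitrophenyl member's by -0.1 kcal/mol: the gap (the 3-nitrophenyl member's barrier less the propyl member's) goes from +2.4 kcal/mol to +2.9 kcal/mol and so moves by 0.5 kcal/mol.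

Taking the counted pairs of the class together, 154 pairs of 112 reactions, the same change of level moves a barrier by 0.4 kcal/mol in the median and a pair's gap by 0.2 kcal/mol, sizes without sign; eight of ten gaps move by 0.6 kcal/mol or less; the order that is called at B3LYP/def2-SVP, in 82 pairs, stands at B3LYP-D3(BJ)/def2-SVP in 75, is turned round in none and is too close to call in 7; the class's count takes in this pair too.

As for a further pair of this class, the gap at B3LYP-D3(BJ)/def2-SVP is estimated as the gap at B3LYP/def2-SVP, plus or minus 0.6 kcal/mol in eight cases of ten; against a gap's 0.2 kcal/mol, a barrier's own median move is 0.4 kcal/mol: twice as much or more; how true either level is lies outside these numbers.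

Here the gap moves by 0.5 kcal/mol, which is within the allowance of 0.6 kcal/mol; the order of the two holds, with the propyl member the lower at B3LYP/def2-SVP as at B3LYP-D3(BJ)/def2-SVP.

How often such an estimate holds was counted on some computed cases of the class; for further cases it may hold less often.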